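`CC(=O)[N-:2]/[N+:9](C)=[N:6]/C.C/[CH:8]=[CH:3]/CC#N>>CC(=O)[N:2]1[N:9](C)[N:6](C)[C@H:3](CC#N)[C@H:8]1C`

`C/[N:6]=[N+:9](\C)[N-:2]C(=O)C(F)(F)F.C/[CH:8]=[CH:3]/CC#N>>C[N:6]1[N:9](C)[N:2](C(=O)C(F)(F)F)[C@@H:8](C)[C@@H:3]1CC#N`

The pair shown is made of two reactions of a single class: each time, from left to right as drawn, a 1,3-dipolar cycloaddition of an azimine to an alkene.

Single change between the two drawings: the three hydrogens on the terminal methyl of the acetyl member's acyl group are three fluorines in the trifluoroacetyl member.

Left-hand side of both members: two separate molecules. One is the azimine, a chain N2-N9-N6 with a negative formal charge on N2, a positive formal charge on N9 and a double bond between N6 and N9. A methyl group sits on N9 and another on N6. The other molecule is the alkene, with its C3-C8 double bond, a methyl group on C8 and a cyanomethyl group on C3.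

Right-hand side of both members: one molecule, a saturated five-membered ring of three nitrogens and two carbons. Two bonds form, N6-C3 and N2-C8. N6-N9 drops to a single bond, and C3-C8 drops to a single bond. The formal charges on N2 and N9 are gone.

Now the changed group. The acyl group is bonded to N2 through its carbonyl carbon on both sides, and N2 is one end of the new bond N2-C8. On the left, N2 is the negatively charged end of the chain; on the right, it is a ring atom between N9 and C8. The fluorines of the trifluoroacetyl member sit on the carbon beyond the carbonyl carbon, three bonds out from N2.

Right-hand side less left-hand side, taken between the separate, relaxed molecules of the two sides: that is either member's reaction energy; which member has the lower, that is the more negative, reaction energy is said only for differences above 1.0 kcal/mol; the four numbers rest on the structures optimised at B3LYP-D3(BJ)/def2-SVP, on which the harmonic frequencies are computed at the same level; the reaction energies compared come from the single level B3LYP-D3(BJ)/def2-SVP, for the gas phase; the zero-point-corrected energy of a molecule is its electronic energy together with what its harmonic vibrations hold at absolute zero.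

In electronic energy the reaction energy of the acetyl member is -48.0 kcal/mol and that of the trifluoroacetyl member -45.8 kcal/mol, so that the acetyl member lies 2.2 kcal/mol lower.

The acetyl member has a reaction energy of -43.1 kcal/mol in the zero-point-corrected energy, the trifluoroacetyl member one of -41.2 kcal/mol; the difference comes to 1.9 kcal/mol, and the lower value belongs to the acetyl member.

Run the trifluoroacetyl member's reaction forwards and the acetyl member's backwards, on paper: the energy of that exchange is the trifluoroacetyl member's reaction energy less the acetyl member's.

The shifts from electronic energy to the zero-point-corrected energy are +4.9 kcal/mol (the acetyl member) and +4.6 kcal/mol (the trifluoroacetyl member); the difference between the two changes by 0.3 kcal/mol, from +2.2 kcal/mol to +1.9 kcal/mol.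

Within the class (300 counted pairs from 222 reactions), 0.2 kcal/mol is the median size of a difference's change, 4.7 kcal/mol that of a reaction energy's shift; in eight pairs out of ten the change is 0.4 kcal/mol or less; a lower member can be named in electronic energy in 235 pairs: in the zero-point-corrected energy the same member is lower in 228, the other in none, and the call is too close in 7; this pair was itself counted for the class.

Looking ahead to the next pair of this class, carry the difference in electronic energy over unchanged; eight times out of ten the difference in the zero-point-corrected energy lies within 0.4 kcal/mol of that; of the 235 ranked pairs the ranking survives in 228; for a single reaction energy the median shift is 4.7 kcal/mol: at least twice a difference's 0.2 kcal/mol; agreement between the two settings is counted; the accuracy of the harmonic treatment is a separate matter.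

For this pair the rule is off by 0.3 kcal/mol, a miss within the 0.4 kcal/mol that covers eight pairs in ten; and the acetyl member keeps the lower reaction energy from electronic energy to the zero-point-corrected energy.

How often such an estimate holds was counted on some computed cases of the class; for further cases it may hold less often.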